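Start with the frontier orbitals, and for that you need names for the two molecules: partner A is `C[C:4]#[N+:8][O-:1]`, which bears O1, C4 and N8, and partner B is `C[C:3](=[S:6])c1ncco1`, which bears C3 and S6. Partner A has the HOMO of partner A at -6.8 eV at B3LYP-D3(BJ)/def2-SVP and the LUMO of partner A at 0.8 eV at B3LYP-D3(BJ)/def2-SVP. Partner B has the HOMO of partner B at -6.0 eV at B3LYP-D3(BJ)/def2-SVP and the LUMO of partner B at -2.8 eV at B3LYP-D3(BJ)/def2-SVP. Which filled orbital lies closer to the empty orbital of the other molecule? The gap from the HOMO of partner B to the LUMO of partner A at B3LYP-D3(BJ)/def2-SVP, 6.8 eV, is larger than the gap from the HOMO of partner A to the LUMO of partner B at B3LYP-D3(BJ)/def2-SVP, 4.1 eV.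

Now look at what you have on the board: `C[C:4]#[N+:8][O-:1].C[C:3](c1ncco1)=[S:6]>>C[C:4]1=[N:8][O:1][C@:3](C)(c2ncco2)[S:6]1`. As drawn, from left to right, this step is a 1,3-dipolar cycloaddition of a nitrile oxide to a thiocarbonyl group. What can you read off the drawing? Two bonds form, C4-S6 and O1-C3. The triple bond C4-N8 ends up as a double bond, and S6-C3 drops to a single bond. The product as drawn holds a five-membered ring. A methyl group sits on C4. C3 carries a methyl group and a ring with nitrogen and oxygen in it.

So what do you ask next? How long are the new bonds at the saddle point, and how far has each one come? There, with a single imaginary frequency of 313i cm-1, the reacting atoms form a ring of five atoms. The optimised structure has lengths of 2.39 Å for C4-S6 and 2.38 Å for O1-C3 at the transition state. For comparison, the product end of the path has C4-S6 measuring 1.78 Å at the product end of the path and O1-C3 measuring 1.44 Å.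

Now for the progress of each bond, and here the charges are IAO charges and the bond orders are of Wiberg's kind, in the IAO basis, at B3LYP-D3(BJ)/def2-SVP. The bond order of C4-S6 at the transition state, 0.30, is larger than that of O1-C3, 0.19. The two forming bonds have made 24% of their change in bond order on average at the transition state. And the bonds that are giving way? You find a C4-N8 bond order of 2.14 and an S6-C3 bond order of 1.52. What about the sequence? Along the path O1-C3 lags behind C4-S6. The path has a single stage, and the transition state is early.

Which partner gives electrons? Partner A has given up 0.05 e of charge at the transition state, and partner B has taken up 0.05 e of charge at the transition state.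

Now you can turn to energies, and you need the convention: barriers are counted from the complex of the two partners; unless something else is named they are given in electronic energy, in the gas phase, at ωB97X-D/def2-SVP//B3LYP-D3(BJ)/def2-SVP. What does it cost to bend each partner into shape? The electronic distortion energy of partner A at B3LYP-D3(BJ)/def2-SVP in the gas phase, 13.4 kcal/mol, is larger than that of partner B, 2.3 kcal/mol. Set against that cost, the calculation has an electronic interaction energy of -16.1 kcal/mol between the two distorted partners at the transition state at B3LYP-D3(BJ)/def2-SVP in the gas phase.

How high is the climb, then? The computed step has a barrier in electronic energy above the complex of the two partners at ωB97X-D/def2-SVP//B3LYP-D3(BJ)/def2-SVP in the gas phase that comes to 10.6 kcal/mol. And where does the step end? Next comes a reaction energy in electronic energy between the minima at the two ends of the path at ωB97X-D/def2-SVP//B3LYP-D3(BJ)/def2-SVP in the gas phase that comes to -32.9 kcal/mol.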